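In both reactions the alkyne is the same: `[CH:3]#[C:8]C(F)F` carries a difluoromethyl group on C8 and a hydrogen on C3. The reaction as drawn for the phenylsulfonyl member is `O=S(=O)(c1ccccc1)[CH:7]=[N+:5]=[N-:4].FC(F)[C:8]#[CH:3]>>O=S(=O)(c1ccccc1)[C@@H:7]1[N:5]=[N:4][CH:3]=[C:8]1C(F)F`, and that of the phenyl member is `c1ccc([CH:7]=[N+:5]=[N-:4])cc1.FC(F)[C:8]#[CH:3]>>FC(F)[C:8]1=[CH:3][N:4]=[N:5][C@H:7]1c1ccccc1`. C7, the diazo carbon, bears the phenylsulfonyl group in the one and a phenyl group in the other. The change sits directly on an atom that gains a bond. Two bonds form, C7-C8 and N4-C3, while C7-N5 drops to a single bond and C3-C8 drops from a triple to a double bond. The product ring has five atoms.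

The forecaster reasoned that the difluoromethyl group would pull density out of the triple bond and leave an electron-poor alkyne. It reasoned that the barrier would depend mainly on how nucleophilic the diazo compound was. The phenyl group should raise the filled orbital of the diazo unit and leave C7 a good nucleophile. The phenylsulfonyl group should pull density from C7 and lower that orbital. The forecaster expected a wider orbital separation between two electron-poor partners. It also argued that the sulfonyl group would stabilize the diazo reactant and that part of this gain would be given up on the way to the transition state. The forecaster concluded that the phenyl member would have the lower barrier and guessed a definite size for the gap between them.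

What follows is electronic energy at ωB97M-V/def2-TZVP on geometries from B3LYP-D3(BJ)/def2-SVP in the gas phase wherever nothing else is named, with each barrier counted from the separated molecules. The blind forecast that the phenyl member would have the lower barrier holds: the barrier in electronic energy above the separated molecules at ωB97M-V/def2-TZVP//B3LYP-D3(BJ)/def2-SVP in the gas phase for the phenyl member, 11.0 kcal/mol, is lower than that for the phenylsulfonyl member, 14.5 kcal/mol. On the size of that difference, the blind forecast of 4.0 kcal/mol for the gap by which the phenyl member would lie below the other, both barriers taken in electronic energy above the separated molecules at ωB97M-V/def2-TZVP//B3LYP-D3(BJ)/def2-SVP in the gas phase, came out 0.5 kcal/mol too large, which counts as a hit. The barrier in electronic energy above the separated molecules at ωB97M-V/def2-TZVP//B3LYP-D3(BJ)/def2-SVP in the gas phase of the phenylsulfonyl member lies 3.5 kcal/mol above that of the phenyl member.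

The varied group stands on C7, and the bond to look at is C7-C8. The bond orders are of Wiberg's kind, in the IAO basis, at B3LYP-D3(BJ)/def2-SVP. The phenylsulfonyl member has lengths of 2.24 Å for C7-C8 and 2.33 Å for N4-C3 at the transition state of the phenylsulfonyl member. The phenyl member shows lengths of 2.25 Å for C7-C8 and 2.27 Å for N4-C3 at the transition state of the phenyl member. The two members are about the same in the C7-C8 distance, the share of its change in bond order that C7-C8 has made and the share of its change in bond order that N4-C3 has made, all at the transition state.

The other forming bond is N4-C3, and N4 stands two bonds away from C7. N4-C3 at the transition state of the phenylsulfonyl member, 2.33 Å, is longer than that bond at the transition state of the phenyl member, 2.27 Å. Within the phenyl member, C7-C8 and N4-C3 are about equally far along at the transition state of the phenyl member. Along the path as a whole, the transition state is early in both members.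

There remains the place where the step ends. At the product side, the reaction energy in electronic energy between the separate, relaxed molecules of the two sides at ωB97M-V/def2-TZVP//B3LYP-D3(BJ)/def2-SVP in the gas phase for the phenyl member, -56.8 kcal/mol, is higher than that for the phenylsulfonyl member, -58.9 kcal/mol. A final comparison returns to the two barriers: the barrier in electronic energy above the separated molecules at B3LYP-D3(BJ)/def2-SVP in the gas phase for the phenyl member, 7.1 kcal/mol, and that for the phenylsulfonyl member, 8.0 kcal/mol, are about the same.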